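As drawn, the reactant in `CC(=O)[C@@H]1[NH:8][CH2:7]1>>CC(=O)[C@@H]1[NH2+:8][CH-:7]1` carries an acetyl group on the ring carbon that is bonded to both reacting heavy atoms, N8 and C7. Sorted by what happens to the bonds, this step stands with steps that start from one molecule, from two public data sets, recomputed alike, in which likewise a hydrogen-nitrogen bond forms and a carbon-hydrogen bond breaks. Of a structure only the changing bonds, and which of them have an atom in common, decide on membership; 9 non-hydrogen atoms is the largest member's size. The reactant is a neutral three-membered ring made of one nitrogen and two carbons, with six non-hydrogen atoms in the whole molecule. The ring carbon that bears the acetyl group is a stereocentre and also carries one hydrogen. The carbonyl carbon of the acetyl group is attached to this ring carbon and to neither N8 nor C7 directly. N8 bears one hydrogen and has two ring bonds, one to C7 and one to the acetyl-bearing carbon. C7 is a methylene carbon, and H7 is one of its two hydrogens. N8 and C7 are directly bonded to each other, and H7 shifts from C7 to N8 within the one molecule. The bond C7-H7 breaks, and the bond N8-H7 forms. New in the product are a formal positive charge on N8, which now bears two hydrogens, and a formal negative charge on C7, which bears one hydrogen. The geometries come from B3LYP-D3(BJ)/def2-SVP; the barriers, electronic energies in the gas phase, count from the minimum at the reactant end of the path. At B3LYP-D3(BJ)/def2-SVP this step's barrier is 69.0 kcal/mol, at ωB97M-V/def2-TZVP 68.0 kcal/mol: a move by -1.0 kcal/mol. Among the 223 steps of its class computed alike the median move is -0.8 kcal/mol; between -2.2 kcal/mol and +1.9 kcal/mol lie eight of ten: this step lies inside that span. A median move of -0.8 kcal/mol is less than the scatter around it: the allowance counts for more than the median; take the barrier at B3LYP-D3(BJ)/def2-SVP of a next step computed alike and add the median of its class; the barrier at ωB97M-V/def2-TZVP should lie within 2.7 kcal/mol of that: eight of ten or more of the counted steps lay inside. If nothing is added, this step's barrier at B3LYP-D3(BJ)/def2-SVP is 1.0 kcal/mol off the one at ωB97M-V/def2-TZVP; the class's median added gives a sum of 68.2 kcal/mol, 0.2 kcal/mol away: within the allowance. This step is one of the 223 steps counted.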